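Start with what sits on the reacting atoms, and read it straight off this drawing: `O=[S@@:2]1[CH2:9][CH:4]=[CH:1][CH2:7][O:6]1>>O=[S:2]=[O:6].[CH2:9]=[CH:4][CH:1]=[CH2:7]`. The step drawn here, read from left to right, is a retro-hetero-Diels-Alder loss of sulfur dioxide from a sultine to a diene.

What does the left side hold? You see one six-membered ring, with sulfur and oxygen side by side in it. S2 carries a further oxygen outside the ring, drawn doubly bonded and left without a label, and S2 is drawn with a defined configuration. Its two ring neighbours are O6 and the methylene carbon C9. O6 is bonded on its other side to a second methylene carbon, C7. Between C9 and C7 stands the one carbon-carbon double bond of the ring, joining C4 and C1, and each of these two carbons bears one hydrogen. Are there any further substituents on the ring carbons? None: hydrogens fill every remaining position.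

Now, which bonds change? All six bonds of the ring do. C9-S2 breaks, and C7-O6 breaks. C9-C4 rises to a double bond, C1-C7 rises to a double bond, and O6-S2 rises to a double bond, while C4-C1 drops to a single bond. At the saddle point the reacting atoms form a ring of six atoms, and the shape there is exo.

What comes apart on the right? Two molecules: sulfur dioxide, in which S2 now bears O6 and the unlabelled oxygen by double bonds, and an open-chain diene with C9 and C7 as its methylene ends.

Counted from the reactant at its lowest located minimum: electronic energies, gas phase, geometries from B3LYP-D3(BJ)/def2-SVP throughout. At M06-2X/def2-TZVP this step's barrier is 27.4 kcal/mol, at ωB97M-V/def2-TZVP 27.0 kcal/mol: a move by -0.4 kcal/mol. Among the 78 steps of its class computed alike the median move is -0.1 kcal/mol; between -0.9 kcal/mol and +0.5 kcal/mol lie eight of ten: this step lies inside that span. Between M06-2X/def2-TZVP and ωB97M-V/def2-TZVP the class's median move is small, -0.1 kcal/mol: on a next step of this class computed alike it is the allowance that counts: 0.8 kcal/mol around the barrier at M06-2X/def2-TZVP with the median added, as in eight of ten or more of these steps. This step's own sum, 27.3 kcal/mol, misses its barrier at ωB97M-V/def2-TZVP by 0.3 kcal/mol: within the allowance.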